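Same two starting structures on both paths, `N#C[C:9]#[N+:8][O-:6]` and `O=C[C:5](Cl)=[CH2:7]`; what differs is which end of the one meets which end of the other. The three-atom chain of `N#C[C:9]#[N+:8][O-:6]` runs C9, N8, O6: C9 carries the cyano group and is triple-bonded to N8, N8 has a formal positive charge, and O6 has a formal negative one. `[CH2:7]=[C:5](Cl)C=O` offers the double bond between C5 and C7: C5 carries the chlorine and the formyl group, and C7 is a bare methylene end.

Two new bonds must join the ends of the chain to the ends of that double bond, and there are two ways to pair them. On the substituted carbon at oxygen path, C9-C7 forms and O6-C5 forms, and the product is `N#C[C:9]1=[N:8][O:6][C@:5](Cl)(C=O)[CH2:7]1`. On the substituted carbon at carbon path, C9-C5 forms and O6-C7 forms, and the product is `N#C[C:9]1=[N:8][O:6][CH2:7][C@@:5]1(Cl)C=O`. Both products hold a ring of five atoms, and in both C7-C5 drops to a single bond and C9-N8 drops to a double bond. C5 ends up bonded to O6 in the one product and to C9 in the other.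

Bookkeeping for later: the bond orders are of Wiberg's kind, in the IAO basis, at B3LYP-D3(BJ)/def2-SVP. How long are the forming bonds at each transition state? Which of the two bonds of a path has come further, and how far have they come on average? How high is each barrier, and which path has the smaller one?

Start with the path that joins C5 to O6. The calculation has C9-C7 at 2.15 Å and O6-C5 at 2.53 Å at the transition state of the substituted carbon at oxygen path. Now the path that joins C5 to C9, where the optimised structure has C9-C5 at 2.25 Å and O6-C7 at 2.17 Å at the transition state of the substituted carbon at carbon path.

The heights come next, and they need a common zero: barriers are counted from the separated molecules; unless something else is named they are given in electronic energy, in the gas phase, at ωB97M-V/def2-TZVP//B3LYP-D3(BJ)/def2-SVP. Setting the two paths side by side, going from the substituted carbon at oxygen path to the substituted carbon at carbon path raises the barrier in electronic energy above the separated molecules at ωB97M-V/def2-TZVP//B3LYP-D3(BJ)/def2-SVP in the gas phase by 3.7 kcal/mol, from 11.5 kcal/mol to 15.2 kcal/mol. As for the verdict between these two, the substituted carbon at oxygen path is favoured over the substituted carbon at carbon path, of the paths computed.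

What sets the two transition states apart? Take the forming bonds one question at a time. How far have they come? The mean share of their change in bond order that the two forming bonds have made at the transition state of the substituted carbon at carbon path, 29%, is larger than that at the transition state of the substituted carbon at oxygen path, 23%. How evenly do the two bonds of a path share the change? The synchronicity at the transition state of the substituted carbon at oxygen path, 0.63, is smaller than that at the transition state of the substituted carbon at carbon path, 0.94. Looking inside each path, at the transition state of the substituted carbon at oxygen path, O6-C5 is less advanced than C9-C7, while at the transition state of the substituted carbon at carbon path, O6-C7 and C9-C5 are about equally far along. Where on the path do the saddle points stand? The transition state is early in both paths.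

Then the products. Comparing the two sides of each reaction, the reaction energy in electronic energy between the separate, relaxed molecules of the two sides at ωB97M-V/def2-TZVP//B3LYP-D3(BJ)/def2-SVP in the gas phase on the substituted carbon at oxygen path, -50.8 kcal/mol, is lower than that on the substituted carbon at carbon path, -45.8 kcal/mol. Last, the barriers once more, at the level of the geometries: the barrier in electronic energy above the separated molecules at B3LYP-D3(BJ)/def2-SVP in the gas phase on the substituted carbon at carbon path, 12.1 kcal/mol, is higher than that on the substituted carbon at oxygen path, 7.5 kcal/mol.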